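`C=C[C:8]#[N+:9][O-:4].C/[CH:3]=[CH:5]/C=O`

The bonds change within a ring of five reacting atoms: C8, N9 and O4 of `C=C[C:8]#[N+:9][O-:4]`, and C3 and C5 of `C/[CH:3]=[CH:5]/C=O`. In the first molecule C8 is triply bonded to N9, which bears a formal positive charge, and O4 carries the formal negative charge. In the second molecule C3 holds the methyl group and C5 holds the aldehyde group.

What has to happen for the ring to close? C8-C3 forms and O4-C5 forms. C8-N9 drops to a double bond. C3-C5 drops to a single bond. The outcome is `C=C[C:8]1=[N:9][O:4][C@@H:5](C=O)[C@@H:3]1C`, a five-membered ring as drawn, with the vinyl group still on C8. At the saddle point the aldehyde's carbonyl group is s-cis to the reacting C3-C5 double bond.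

How high does the saddle point lie? That question needs a convention for the energies: the level is ωB97M-V/def2-TZVP//B3LYP-D3(BJ)/def2-SVP in the gas phase and the energies are given in electronic energy, unless something else is named; a barrier is counted from the separated molecules. With this convention the calculation gives a barrier in electronic energy above the separated molecules at ωB97M-V/def2-TZVP//B3LYP-D3(BJ)/def2-SVP in the gas phase that comes to 14.4 kcal/mol.

From which starting point is the climb counted? The two molecules can meet in a complex on the way to the saddle point, and this complex is a zero of its own. Counted from there, the same saddle point has a barrier in electronic energy above the complex of the two partners at ωB97M-V/def2-TZVP//B3LYP-D3(BJ)/def2-SVP in the gas phase that comes to 18.4 kcal/mol.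

How far apart are the two zeros at the level of the geometry itself? Here counted from the complex of the two partners the barrier in electronic energy at B3LYP-D3(BJ)/def2-SVP in the gas phase is 6.0 kcal/mol higher than counted from the separated molecules. One caution: in a basis of this size each partner borrows the other's basis functions once the two are close, which lowers the complex and the transition state by a few kcal/mol against the separated molecules (basis-set superposition).

What do other levels make of the same geometries? Set side by side, the barrier in electronic energy above the separated molecules in the gas phase, always with the saddle point and the minima on both sides as optimised at B3LYP-D3(BJ)/def2-SVP, comes to 9.0 kcal/mol at B3LYP-D3(BJ)/def2-SVP, 8.0 kcal/mol at B3LYP-D3(BJ)/6-31G(d), 15.3 kcal/mol at M06-2X/6-311+G(d,p), 12.7 kcal/mol at ωB97X-D/def2-SVP and 14.4 kcal/mol at ωB97M-V/def2-TZVP.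

How does each of them stand against the geometry's own level? For the other double-zeta basis, going from B3LYP-D3(BJ)/def2-SVP to B3LYP-D3(BJ)/6-31G(d)//B3LYP-D3(BJ)/def2-SVP, in electronic energy in the gas phase, moves the barrier, counted from the separated molecules, by 1.0 kcal/mol, which counts as about the same. A change of functional comes next: going from B3LYP-D3(BJ)/def2-SVP to ωB97X-D/def2-SVP//B3LYP-D3(BJ)/def2-SVP, in electronic energy in the gas phase, raises the barrier, counted from the separated molecules, by 3.6 kcal/mol. Finally, going from B3LYP-D3(BJ)/def2-SVP to M06-2X/6-311+G(d,p)//B3LYP-D3(BJ)/def2-SVP, in electronic energy in the gas phase, raises the barrier, counted from the separated molecules, by 6.2 kcal/mol.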